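`C[S@@:8](=[O:3])[CH2:1][CH2:9]CC#N>>C[S:8][OH:3].N#CC[CH:9]=[CH2:1]`

`C[S@@:8](=[O:3])[CH2:1][CH2:9]C=O>>C[S:8][OH:3].O=C[CH:9]=[CH2:1]`

The two reactions shown share their class: either one, taken from left to right as drawn, is a sulfoxide syn elimination.

C9 carries a cyanomethyl group in the cyanomethyl member and a formyl group in the formyl member; that is the single change between the two structures. On the left-hand side of each reaction stands one molecule, a sulfoxide: S8 bears a methyl group, O3 and C1, and C1 is joined to C9, which bears H9 and the varied group. On the right-hand side stand two molecules. One is methanesulfenic acid, with the methyl group and O3 on S8 and the former H9 on O3. The other is an alkene with C9 and C1 as its double-bonded carbons. The right-hand side has the new H9-O3 bond, C9-C1 rises to a double bond, and S8-O3 drops to a single bond. The H9-C9 and C1-S8 bonds are gone. C9 is an atom whose bonds change, and the varied group sits directly on it on both sides: on a saturated carbon at the left, on an alkene carbon at the right.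

One definition serves both members: right-hand side less left-hand side, taken between the separate, relaxed molecules of the two sides; neither the kind of energy nor the level changes: each number is an electronic reaction energy at B3LYP-D3(BJ)/def2-SVP; lower means further towards the negative; at 1.0 kcal/mol or less apart, two reaction energies are too close to call; reactants and products keep their gas-phase structures, and the solvent model is applied to these in a single-point calculation.

The reaction energies in the gas phase are 12.9 kcal/mol (the cyanomethyl member) and 11.4 kcal/mol (the formyl member); the two differ by 1.5 kcal/mol, with the formyl member the lower.

In a conductor-like polarizable continuum model of toluene the cyanomethyl member shows a reaction energy of 13.7 kcal/mol, the formyl member one of 11.1 kcal/mol, so that the formyl member lies 2.6 kcal/mol lower.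

Subtracting the cyanomethyl member's reaction energy from the formyl member's gives the energy of a formal exchange: the formyl member's reaction forwards, the cyanomethyl member's backwards.

Between the gas phase and the conductor-like model of toluene the shifts in reaction energy are +0.8 kcal/mol for the cyanomethyl member, -0.3 kcal/mol for the formyl member: the difference goes from -1.5 kcal/mol to -2.6 kcal/mol, a change of 1.1 kcal/mol.

In this class, where 74 pairs of 69 reactions are counted, the median shift of a reaction energy is 0.3 kcal/mol in size, the median change of a difference 0.5 kcal/mol; eight in ten differences change by 0.9 kcal/mol or less; for the 47 pairs that can be ranked in the gas phase, the ranking in the conductor-like model of toluene is the same in 44, reversed in none and too close to call in 3; this pair was itself counted.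

In the case of one more pair from this class, the difference in the gas phase serves as the estimate in the conductor-like model of toluene, to within 0.9 kcal/mol eight times out of ten; the ranking is kept in 44 of 47 ranked pairs; in this class one reaction energy alone shifts no more than a difference changes: 0.3 kcal/mol against 0.5 kcal/mol in the median; what is measured is the change of medium, not the error of the continuum model.

Held against that rule, this pair's difference changes by 1.1 kcal/mol, outside the rule's 0.9 kcal/mol; in the gas phase as in the conductor-like model of toluene, the lower reaction energy belongs to the formyl member.

How often such an estimate holds was counted on some computed cases of the class; for further cases it may hold less often.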